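`CC(C)(c1cccc(Cl)c1)[C:9]#[CH:1].C[S:5][OH:7]>>CC(C)(c1cccc(Cl)c1)[C:9](=[CH2:1])[S@@:5](C)=[O:7]`

`CCCC(C)(C)[C:9]#[CH:1].C[S:5][OH:7]>>CCCC(C)(C)[C:9](=[CH2:1])[S@:5](C)=[O:7]`

Read from left to right, both reactions drawn here are of one class: each is a syn addition of a sulfenic acid to an alkyne over five centres, giving the vinyl sulfoxide.

The 3-chlorophenyl member and the propyl member start from the same small partner, methanesulfenic acid, in which sulfur S5 carries a methyl group and a hydroxyl group made up of O7 and H7. Each member also has a terminal alkyne: C1 carries one hydrogen and is triple-bonded to C9, and C9 is bonded to a quaternary carbon bearing two methyl groups.

The bond changes are the same in both members. O7-H7 breaks, and H7 ends up on C1 as C1-H7 forms. C9-S5 forms in the same step, joining the sulfur to the inner alkyne carbon. C1-C9 is triple in the alkyne and double in the product. O7 stays on sulfur and is drawn doubly bonded to S5.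

The one group that is changed is the remaining substituent on the quaternary carbon. In the 3-chlorophenyl member it is a benzene ring with chlorine at a meta position; in the propyl member it is a straight three-carbon chain. This group stands on no reacting atom: it is attached to the carbon next to C9, one atom away from C9, and none of its own bonds changes.

Each product is a vinyl sulfoxide. C1 has become a terminal methylene carbon, and C9 bears S5, with its methyl group and oxygen, as well as the quaternary carbon.

Electronic energy and the level B3LYP-D3(BJ)/def2-SVP hold for every barrier here; no structure is optimised anew in the solvent model: the geometries are the gas-phase ones; two barriers that lie 1.0 kcal/mol or less apart count as too close to call; both members' barriers are counted from the separated molecules.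

In the gas phase the calculation gives 3.2 kcal/mol for the 3-chlorophenyl member and 6.2 kcal/mol for the propyl member; the gap is 3.0 kcal/mol, and the lower barrier is the 3-chlorophenyl member's.

In a conductor-like polarizable continuum model of acetonitrile, the 3-chlorophenyl member has a barrier of 6.5 kcal/mol and the propyl member one of 8.8 kcal/mol; the gap is 2.3 kcal/mol, and the lower barrier is the 3-chlorophenyl member's.

From the gas phase to the conductor-like model of acetonitrile the 3-chlorophenyl member's barrier moves by +3.3 kcal/mol and the propyl member's by +2.6 kcal/mol; the gap, the propyl member's barrier less the 3-chlorophenyl member's, goes from +3.0 kcal/mol to +2.3 kcal/mol: a move of 0.7 kcal/mol.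

With 212 pairs of 169 reactions of this class counted, the same change of medium moves a barrier by 2.8 kcal/mol in the median and a pair's gap by 0.3 kcal/mol, sizes without sign; eight of ten gaps move by 0.8 kcal/mol or less; of the 99 pairs whose gap is called in the gas phase, the order is kept in the conductor-like model of acetonitrile by 84, turned round by none and too close to call for 15; the count holds this pair too.

When a further pair of the class is taken up, carry the gap over from the gas phase to the conductor-like model of acetonitrile unchanged and allow 0.8 kcal/mol, which covers eight cases of ten; a single barrier is another matter: its median move, 2.8 kcal/mol, is at least twice the gap's, 0.3 kcal/mol; what is counted is how the change of medium carries through a pair, not the error of the continuum model.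

Here the gap moves by 0.7 kcal/mol and so lies within the 0.8 kcal/mol that eight of ten keep; the 3-chlorophenyl member has the lower barrier in the gas phase and in the conductor-like model of acetonitrile alike: the order holds.

How often such an estimate holds was counted on some computed cases of the class; for further cases it may hold less often.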